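Let us put `C[C:6](=O)[C:9](=[O:8])/[C:2](N)=[CH:4]\[NH2:1]` on the board and read it slowly. C6 is an acetyl carbon: it bears a methyl group and its own oxygen, and it is bonded to C9, the second carbonyl carbon, whose oxygen is O8. C9 is joined to C2, which bears an amino group and is drawn with a double bond to C4. C4 bears one hydrogen and the amino nitrogen N1. Now the product, `C[C:6](=O)[CH:4]([C:2](N)=[C:9]=[O:8])[NH2:1]`. Here the acetyl group stands on C4, and C9 has only C2 and O8 as neighbours.

What has to happen, then? C9-C6 breaks and C6-C4 forms: the acetyl carbon leaves one end of the chain C9, C2, C4 and arrives at the other end. C2-C4 drops to a single bond, and C9-C2 rises to a double bond, so that C2, C9 and O8 stand in a row of two double bonds. At the saddle point four of the six labelled atoms form a ring, and a bond that changes only in its computed order lies outside it.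

We need an energy now, and with it a convention: barriers are counted from the minimum at the reactant end of the path; unless something else is named they are given in electronic energy, in the gas phase, at B3LYP-D3(BJ)/def2-SVP. That is also the level at which the saddle point and both minima were optimised; every other level we write down is a single point on those structures.

Our questions are these. What does the dispersion term do to this barrier? What does the change to the other level do to it? And how high is the barrier at each level?

The shifts come before the barriers. For the dispersion term we find that at B3LYP-D3(BJ)/def2-SVP, in electronic energy, the D3(BJ) dispersion term lowers the barrier, counted from the minimum at the reactant end of the path, by 1.2 kcal/mol. For the other level, set against B3LYP-D3(BJ)/def2-SVP, M06-2X/def2-TZVP//B3LYP-D3(BJ)/def2-SVP lowers the barrier, counted from the minimum at the reactant end of the path, by 5.0 kcal/mol, both in electronic energy in the gas phase.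

Now the barriers themselves for the acetyl migration: with the saddle point and the minima on both sides kept as optimised at B3LYP-D3(BJ)/def2-SVP, the barrier in electronic energy above the minimum at the reactant end of the path in the gas phase comes to 76.8 kcal/mol at B3LYP-D3(BJ)/def2-SVP, 78.0 kcal/mol at B3LYP/def2-SVP and 71.8 kcal/mol at M06-2X/def2-TZVP.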